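Look at the two reactants as drawn before you think about any energy. The methyl member is `C[CH2:9][CH2:1][N:6]1C[CH2:7]1`, the hydrogen member is `[CH3:9][CH2:1][N:6]1C[CH2:7]1`. Each has a three-membered ring holding the nitrogen N6, and each carries an open chain on that nitrogen. With labels, the methyl case reads `C[CH2:9][CH2:1][N:6]1C[CH2:7]1>>C[CH:9]=[CH2:1].[H][H].C1[N:6]=[CH:7]1`.

Which bonds have to change? C1-N6 breaks, and the chain leaves the ring. C9-H9 breaks on the chain, C7-H7 breaks on the ring, and H9-H7 forms. C9-C1 rises to a double bond, and N6-C7 rises to a double bond as well. At the transition state the reacting atoms form a ring of six atoms.

Where does the one change sit? It sits on C9 itself, an atom that gives up a hydrogen. One member has a methyl group there, the other a hydrogen.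

What would you expect from that alone? The forecaster reasoned that a methyl group on C9 would stabilise the partly formed double bond at the transition state. It reasoned that the hydrogen leaving C9 would then be a secondary one, and that loosening such a bond should cost less. The forecaster argued that the fragmentation should demand less energy overall with the methyl group, and that a product-like transition state would pass this advantage on to the barrier. It expected the methyl member to have the lower barrier, by a modest gap.

A word on conventions: unless something else is named, an energy here is an electronic energy at ωB97M-V/def2-TZVP on geometries from B3LYP-D3(BJ)/def2-SVP in the gas phase, and a barrier is counted from the minimum at the reactant end of the path. On the direction, the blind forecast that the methyl member would have the lower barrier holds: the barrier in electronic energy above the minimum at the reactant end of the path at ωB97M-V/def2-TZVP//B3LYP-D3(BJ)/def2-SVP in the gas phase for the hydrogen member, 93.2 kcal/mol, is higher than that for the methyl member, 91.5 kcal/mol. As for the size of the difference: the blind forecast of 2.0 kcal/mol for the gap by which the methyl member would lie below the other, both barriers taken in electronic energy above the minimum at the reactant end of the path at ωB97M-V/def2-TZVP//B3LYP-D3(BJ)/def2-SVP in the gas phase, came out 0.3 kcal/mol too large, which counts as a hit. From one member to the other, the barrier in electronic energy above the minimum at the reactant end of the path at ωB97M-V/def2-TZVP//B3LYP-D3(BJ)/def2-SVP in the gas phase of the methyl member lies 1.7 kcal/mol below that of the hydrogen member.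

Now look into each transition state. For what follows, the bond orders are of Wiberg's kind, in the IAO basis, at B3LYP-D3(BJ)/def2-SVP. The changed group stands on C9. The bond to ask about next is C9-H9, with the other two breaking bonds beside it. C9-H9, C1-N6 and C7-H7 are about equally far along at the transition state of the methyl member. Turning to the other chain, at the transition state of the hydrogen member, C9-H9, C1-N6 and C7-H7 are about equally far along. How do the two compare bond by bond? In the calculation, the two members are about the same in the mean share of their change in bond order that the four forming and breaking bonds have made, the share of its change in bond order that H9-H7 has made, the share of its change in bond order that C9-H9 has made, the share of its change in bond order that C1-N6 has made, the share of its change in bond order that C7-H7 has made and the synchronicity, all at the transition state. On where the saddle point lies along the path, the transition state is late in both members.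

Where does the step end? At the product end, the reaction energy in electronic energy between the minima at the two ends of the path at ωB97M-V/def2-TZVP//B3LYP-D3(BJ)/def2-SVP in the gas phase for the methyl member, 57.0 kcal/mol, is lower than that for the hydrogen member, 62.1 kcal/mol.

One more look, at the level of the geometries themselves. There the methyl member has an 85.0 kcal/mol barrier in electronic energy above the minimum at the reactant end of the path at B3LYP-D3(BJ)/def2-SVP in the gas phase for the methyl member. The computed counterpart is an 87.7 kcal/mol barrier in electronic energy above the minimum at the reactant end of the path at B3LYP-D3(BJ)/def2-SVP in the gas phase for the hydrogen member.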